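I start with what is drawn. Two azides meet one partner. In `COc1ccccc1[N:9]=[N+:7]=[N-:5]` the atom N9 carries a 2-methoxyphenyl group. The methoxy group sits on the ring carbon next to the one bearing N9. In `CC(C)(C)[N:9]=[N+:7]=[N-:5]` the atom N9 carries a tert-butyl group, a carbon with three methyl groups on it. The partner is `C[C:8]#[C:4]Br`, with the methyl on C8 and the bromine on C4. C8-C4 is a triple bond as drawn.

Two bonds form: N9-C8 and N5-C4. I fix that first. The group that changes stands directly on N9, an atom that gains a bond. In the product `COc1ccccc1-[n:9]1[n:7][n:5][c:4](Br)[c:8]1C` the methyl on C8 stands next to the group on N9. That is the whole difference between the two members.

Now I set down what a forecaster reasoned from these structures. The forecaster reasoned that an aryl group on N9 would conjugate with the azide. It thought this would narrow the frontier gap of the dipole and ease its bending. An alkyl group should offer only weak donation and no conjugation. The forecaster assumed that the ortho methoxy group would twist the ring and weaken that conjugation; it expected a good part of the benefit to remain. The forecaster pictured the methyl on C8 pushed against the tert-butyl group, and it expected the transition state to pay for that. A flat aryl ring should rotate to meet the methyl with its face, so the penalty would be smaller. The forecaster concluded that both effects would favour the aryl azide. It expected the 2-methoxyphenyl member to have the lower barrier, and it guessed a figure for the gap.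

Energies are given in electronic energy at ωB97M-V/def2-TZVP//B3LYP-D3(BJ)/def2-SVP in the gas phase, unless something else is named, and a barrier is counted from the separated molecules. The blind forecast that the 2-methoxyphenyl member would have the lower barrier holds: the barrier in electronic energy above the separated molecules at ωB97M-V/def2-TZVP//B3LYP-D3(BJ)/def2-SVP in the gas phase for the tert-butyl member, 22.8 kcal/mol, is higher than that for the 2-methoxyphenyl member, 19.9 kcal/mol. As for the size of the gap, the blind forecast of 2.5 kcal/mol for the gap by which the 2-methoxyphenyl member would lie below the other, both barriers taken in electronic energy above the separated molecules at ωB97M-V/def2-TZVP//B3LYP-D3(BJ)/def2-SVP in the gas phase, came out 0.4 kcal/mol too small, which counts as a hit. I write the pair down once more, member against member: the barrier in electronic energy above the separated molecules at ωB97M-V/def2-TZVP//B3LYP-D3(BJ)/def2-SVP in the gas phase of the 2-methoxyphenyl member lies 2.9 kcal/mol below that of the tert-butyl member.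

Now I go to the transition states. I begin at the changed atom. N9-C8 is the bond that the changed group touches. N9-C8 at the transition state of the tert-butyl member, 2.29 Å, is longer than that bond at the transition state of the 2-methoxyphenyl member, 2.25 Å. Then N5-C4, at the other end of the azide. N5-C4 at the transition state of the tert-butyl member, 2.12 Å, is shorter than that bond at the transition state of the 2-methoxyphenyl member, 2.16 Å.

Lengths alone leave one question open. How far has each bond come? The bond orders are of Wiberg's kind, in the IAO basis, at B3LYP-D3(BJ)/def2-SVP. I take the aryl member first. At the transition state of the 2-methoxyphenyl member, N5-C4 and N9-C8 are about equally far along. Now the alkyl member. At the transition state of the tert-butyl member, N5-C4 and N9-C8 are about equally far along. I set the two side by side. The two members are about the same in the share of its change in bond order that N9-C8 has made and the share of its change in bond order that N5-C4 has made, all at the transition state. And where on the path do these saddle points sit? The transition state is early in both members.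

Where does the step end? Both members close the same ring, with the bromine on C4 and the methyl on C8. The reaction energy in electronic energy between the separate, relaxed molecules of the two sides at ωB97M-V/def2-TZVP//B3LYP-D3(BJ)/def2-SVP in the gas phase for the 2-methoxyphenyl member, -76.5 kcal/mol, is lower than that for the tert-butyl member, -74.9 kcal/mol.

One more pair of barriers remains, from the method that gave the geometries. The barrier in electronic energy above the separated molecules at B3LYP-D3(BJ)/def2-SVP in the gas phase for the 2-methoxyphenyl member, 15.5 kcal/mol, is lower than that for the tert-butyl member, 17.6 kcal/mol.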